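What has to be known first is what sits on the reacting atoms, so take the structures as drawn: `CCC(=O)[N-:6][N+:5](C)=[CH2:1].C[Se][CH:7]=[CH2:4]>>CCC(=O)[N:6]1[N:5](C)[CH2:1][C@H:7]([Se]C)[CH2:4]1`. The methylene carbon C1 is double-bonded to N5, which carries a methyl group and the formal positive charge. N6 carries the formal negative charge and a propanoyl group. In the other partner, C7 carries the methylseleno group and C4 is the bare methylene end of the double bond. Two bonds form, C1-C7 and N6-C4. C1-N5 drops to a single bond, and C7-C4 drops to a single bond. The product `CCC(=O)N1C[C@@H]([Se]C)CN1C` holds a five-membered ring.

The step drawn here, read from left to right, is a 1,3-dipolar cycloaddition of an azomethine imine to an alkene.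

What can the structures alone say about the energy? The forecaster reasoned that the acyl group on N6 would lower the energy of the dipole and reduce its nucleophilicity. That should raise the barrier somewhat. The forecaster judged that the donor alkene would compensate partly. The forecaster expected the step to run strongly downhill. It reasoned that two new bonds would replace two pi bonds and that a five-membered ring would close. The forecaster thought that some of that gain would go with the delocalized dipole.

How high is the climb, and which number is meant by that? Unless something else is named, barriers are counted from the separated molecules and given in electronic energy, in the gas phase, at ωB97M-V/def2-TZVP//B3LYP-D3(BJ)/def2-SVP. The path computed for this step runs through the exo saddle point. The calculation arrives at a 13.2 kcal/mol barrier at ωB97M-V/def2-TZVP//B3LYP-D3(BJ)/def2-SVP in the gas phase, in electronic energy, above the separated molecules. The blind forecast of 13.0 kcal/mol for the barrier in electronic energy above the separated molecules at ωB97M-V/def2-TZVP//B3LYP-D3(BJ)/def2-SVP in the gas phase came out 0.2 kcal/mol too low, which counts as a hit.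

A sceptic asks next what that bare figure leaves out. Zero-point energy is the vibrational energy that a molecule keeps even at absolute zero. Adding this term yields a 14.5 kcal/mol barrier at ωB97M-V/def2-TZVP//B3LYP-D3(BJ)/def2-SVP in the gas phase, in electronic energy with zero-point energy, above the separated molecules. Enthalpy comes next, with a 14.0 kcal/mol barrier at ωB97M-V/def2-TZVP//B3LYP-D3(BJ)/def2-SVP in the gas phase, in enthalpy, above the separated molecules. What does free energy make of the same saddle point? The answer is a 27.5 kcal/mol barrier at ωB97M-V/def2-TZVP//B3LYP-D3(BJ)/def2-SVP in the gas phase, in free energy (harmonic, 1 atm), above the separated molecules. Handling the low modes after Grimme brings a 28.3 kcal/mol barrier at ωB97M-V/def2-TZVP//B3LYP-D3(BJ)/def2-SVP in the gas phase, in free energy (low modes after Grimme, 1 atm), above the separated molecules. A change of standard state brings a 26.4 kcal/mol barrier at ωB97M-V/def2-TZVP//B3LYP-D3(BJ)/def2-SVP in the gas phase, in free energy (low modes after Grimme, 1 M), above the separated molecules.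

From where, though, does the count begin? The other zero on offer gives a 16.2 kcal/mol barrier at ωB97M-V/def2-TZVP//B3LYP-D3(BJ)/def2-SVP in the gas phase, in electronic energy, above the complex of the two partners. On that same zero, the free energy with Grimme's low modes comes to an 18.4 kcal/mol barrier at ωB97M-V/def2-TZVP//B3LYP-D3(BJ)/def2-SVP in the gas phase, in free energy (low modes after Grimme, 1 atm), above the complex of the two partners.

And where does the step lead? The two sides have a reaction energy of -49.4 kcal/mol at ωB97M-V/def2-TZVP//B3LYP-D3(BJ)/def2-SVP in the gas phase, in electronic energy, between the separate, relaxed molecules of the two sides. The blind forecast of -33.0 kcal/mol for the reaction energy in electronic energy between the separate, relaxed molecules of the two sides at ωB97M-V/def2-TZVP//B3LYP-D3(BJ)/def2-SVP in the gas phase came out 16.4 kcal/mol too high. The path has a reaction energy of -41.1 kcal/mol at ωB97M-V/def2-TZVP//B3LYP-D3(BJ)/def2-SVP in the gas phase, in electronic energy, between the minima at the two ends of the path. The step also shows a reaction energy of -36.8 kcal/mol at B3LYP-D3(BJ)/def2-SVP in the gas phase, in electronic energy, between the minima at the two ends of the path.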